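Take the bonds that have to be made and broken in `C[CH2:9][OH:5].C[C:7](CC(F)(F)F)=[O:8]>>C[CH:9]=[O:5].C[C@H:7](CC(F)(F)F)[OH:8]`: H9-C9 breaks, O5-H5 breaks, H9-C7 forms and H5-O8 forms. What does that mean for the heavy atoms? C9-O5 rises to a double bond and C7-O8 drops to a single bond. Now read the atoms off the drawing. On the left, C9 carries a methyl group, O5 and H9, and O5 carries H5. C7 carries a methyl group, O8 and a methylene group that bears the trifluoromethyl group. Where do the two hydrogens go? H9 passes from carbon to carbon, C9 to C7, and H5 passes from oxygen to oxygen, O5 to O8. On the right, you can see that C7 holds four different groups. As drawn, from left to right, this step is an uncatalysed transfer of two hydrogens from an alcohol to a carbonyl group.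

The saddle point of this step and the minima on both sides were optimised at B3LYP-D3(BJ)/def2-SVP in the gas phase. Every other level you meet here is a single point on those geometries. So what is open? How far does the barrier differ from level to level? What sign does each shift carry? And how do the two sides of the step compare at each level? Before any energy comes in, fix how to read it: unless the sentence names something else, read every energy as electronic energy at B3LYP-D3(BJ)/def2-SVP in the gas phase and every barrier as measured from the separated molecules.

Begin with the shifts, taking the levels one functional after another. What does the first single point do to the barrier? From B3LYP-D3(BJ)/def2-SVP to M06-2X/6-31G(d)//B3LYP-D3(BJ)/def2-SVP the barrier, counted from the separated molecules, rises by 6.3 kcal/mol; both barriers are in electronic energy in the gas phase. And the second? From B3LYP-D3(BJ)/def2-SVP to M06-2X/def2-TZVP//B3LYP-D3(BJ)/def2-SVP the barrier, counted from the separated molecules, rises by 7.9 kcal/mol; both barriers are in electronic energy in the gas phase. The third? From B3LYP-D3(BJ)/def2-SVP to ωB97M-V/def2-TZVP//B3LYP-D3(BJ)/def2-SVP the barrier, counted from the separated molecules, rises by 9.2 kcal/mol; both barriers are in electronic energy in the gas phase. And the fourth? From B3LYP-D3(BJ)/def2-SVP to ωB97X-D/6-311+G(d,p)//B3LYP-D3(BJ)/def2-SVP the barrier, counted from the separated molecules, rises by 8.1 kcal/mol; both barriers are in electronic energy in the gas phase.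

Now for the barriers themselves, in the same order, with the geometry's own level at the head. How high is the saddle point? On the geometries optimised at B3LYP-D3(BJ)/def2-SVP, the saddle point's and those of the minima on both sides, the barrier in electronic energy above the separated molecules in the gas phase comes to 19.7 kcal/mol at B3LYP-D3(BJ)/def2-SVP, 26.0 kcal/mol at M06-2X/6-31G(d), 27.6 kcal/mol at M06-2X/def2-TZVP, 28.9 kcal/mol at ωB97M-V/def2-TZVP and 27.8 kcal/mol at ωB97X-D/6-311+G(d,p).

What remains is the comparison of the two sides of the step, alcohol and ketone on the left, the two products on the right. Set them against each other and you meet a reaction energy that comes to 0.3 kcal/mol in electronic energy between the separate, relaxed molecules of the two sides at B3LYP-D3(BJ)/def2-SVP in the gas phase. Next to it stand a reaction energy that comes to 0.4 kcal/mol in electronic energy between the separate, relaxed molecules of the two sides at M06-2X/6-31G(d)//B3LYP-D3(BJ)/def2-SVP in the gas phase and a reaction energy that comes to 0.9 kcal/mol in electronic energy between the separate, relaxed molecules of the two sides at M06-2X/def2-TZVP//B3LYP-D3(BJ)/def2-SVP in the gas phase. Then come a reaction energy that comes to 1.0 kcal/mol in electronic energy between the separate, relaxed molecules of the two sides at ωB97M-V/def2-TZVP//B3LYP-D3(BJ)/def2-SVP in the gas phase and a reaction energy that comes to 1.1 kcal/mol in electronic energy between the separate, relaxed molecules of the two sides at ωB97X-D/6-311+G(d,p)//B3LYP-D3(BJ)/def2-SVP in the gas phase.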